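In `C=C[C:4]#[N+:6][O-:9].CN(C)/[CH:8]=[CH:7]/C=O>>C=C[C:4]1=[N:6][O:9][C@@H:8](N(C)C)[C@@H:7]1C=O` a vinyl group sits on C4, the carbon of the C4-N6 triple bond, and O9 sits on N6, while a dimethylamino group sits on C8 and an aldehyde group sits on C7 at the other end of the C7-C8 double bond. The step drawn here, read from left to right, is a 1,3-dipolar cycloaddition of a nitrile oxide to an alkene.

The nitrile oxide carries its reacting atoms in a row: C4, then N6, then O9. C4 is triple-bonded to N6 and N6 is single-bonded to O9, with a formal positive charge on N6 and a formal negative charge on O9. The vinyl group joins C4 through a single bond, and its own double bond stands next to the triple bond. The alkene partner has C7 and C8 as its reacting atoms. Each bears one hydrogen, the dimethylamino nitrogen is bonded directly to C8, the aldehyde carbon is bonded directly to C7, and the two groups stand trans across the double bond as drawn.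

Two bonds form in this step. C4-C7 forms, joining the carbon end of the nitrile oxide to the alkene carbon that bears the aldehyde group. O9-C8 forms, joining the oxygen end to the alkene carbon that bears the dimethylamino group. C4-N6 drops from a triple to a double bond, and C7-C8 drops to a single bond. At the saddle point the reacting atoms form a ring of five atoms: C4, N6, O9, C8 and C7.

The product is a neutral five-membered ring that holds the C4-N6 double bond. C4 bears the vinyl group, C8 now bears O9 and the dimethylamino group, C7 bears the aldehyde group, and C7 and C8 are stereocentres as drawn.

Electronic energies in the gas phase, barriers from the separated molecules; both levels on geometries from B3LYP-D3(BJ)/def2-SVP. From B3LYP-D3(BJ)/def2-SVP to ωB97M-V/def2-TZVP this step's barrier goes from 5.5 kcal/mol to 9.1 kcal/mol: by +3.6 kcal/mol. Of its class 1,453 steps are computed alike: for them that move has a median of +4.9 kcal/mol, and eight of ten lie between +3.8 kcal/mol and +5.7 kcal/mol: this step lies under the lower end of that span. For a next step of this class computed alike: add the class's median to the barrier at B3LYP-D3(BJ)/def2-SVP and allow for 1.1 kcal/mol: so near the sum came to the barrier at ωB97M-V/def2-TZVP in eight of ten or more of these steps. For this step the sum did not come within the allowance: 10.4 kcal/mol, 1.3 kcal/mol from its barrier at ωB97M-V/def2-TZVP.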